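Notes on this one, for later. What the forecaster could see: the two structures, the bonds that change, the level, the medium and what was asked. What it could not see: any number of the calculation. The reaction as drawn: `C[C:5]([N+](=O)[O-])=[CH2:10].N#Cc1cccc([C:2](=[O:4])[O:9][OH:3])c1>>C[C@:5]1([N+](=O)[O-])[CH2:10][O:3]1.N#Cc1cccc([C:2]([OH:4])=[O:9])c1`.

The step drawn here, read from left to right, is an epoxidation of an alkene by a peracid (the Prilezhaev reaction).

Here partner A is `[CH2:10]=[C:5](C)[N+](=O)[O-]`, which bears C5 and C10, and partner B is `N#Cc1cccc([C:2](=[O:4])[O:9][OH:3])c1`, which bears C2, O3, O4, H3 and O9.

Reading the drawing first. In partner A, C5 carries a methyl group and a nitro group and has a double bond to the methylene end C10. In partner B, the benzene ring carries a cyano group and the carbonyl carbon C2. C2 bears the carbonyl oxygen O4 and also O9; O9 is joined to O3, and O3 to H3. The new bonds are C10-O3, C5-O3 and H3-O4, while O3-H3 and O3-O9 break. C10-C5 drops to a single bond, C2-O4 drops to a single bond and O9-C2 rises to a double bond. So O3 ends up bridging C5 and C10 in the epoxide, and H3 ends up on O4 in the acid.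

Now the forecaster's line of thought. The forecaster reasoned that the nitro group on C5 would pull electron density out of the double bond and leave a poor nucleophile. It reasoned that the cyano group should make O3 a better electrophile and the departing carboxylate a better leaving group. The forecaster concluded that the first effect would outweigh the second and raise the barrier. The forecaster expected the two new carbon-oxygen bonds to be unequal. It reasoned that O3 should lean toward C10 because that carbon would lack the nitro group. C10-O3 should therefore be the shorter of the two and C5-O3 the longer. The forecaster pictured both carbons as partly bonded and the proton and O3-O9 as mid-transfer. It concluded that the transition state would be central.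

On to the calculation, beginning with the height of the climb. Unless something else is named, barriers are counted from the separated molecules and given in electronic energy, in the gas phase, at ωB97M-V/def2-TZVP//B3LYP-D3(BJ)/def2-SVP. Two barriers are on hand. With the functional used for the geometry, the calculation comes to a barrier of 15.2 kcal/mol in electronic energy above the separated molecules at B3LYP-D3(BJ)/def2-SVP in the gas phase. The second figure is a barrier of 26.5 kcal/mol in electronic energy above the separated molecules at ωB97M-V/def2-TZVP//B3LYP-D3(BJ)/def2-SVP in the gas phase. The blind forecast of 22.0 kcal/mol for the barrier in electronic energy above the separated molecules at ωB97M-V/def2-TZVP//B3LYP-D3(BJ)/def2-SVP in the gas phase proved 4.5 kcal/mol too low. For the whole step, from one side of the arrow to the other, there is a reaction energy that comes to -51.0 kcal/mol in electronic energy between the separate, relaxed molecules of the two sides at ωB97M-V/def2-TZVP//B3LYP-D3(BJ)/def2-SVP in the gas phase.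

Where do the atoms stand at the saddle point? The optimised structure has a C10-O3 distance of 1.92 Å at the transition state. The forecast of 1.95 Å for C10-O3 proved 0.03 Å too long, which counts as a hit. At the other carbon it has a C5-O3 distance of 2.13 Å. The forecast of 2.20 Å for C5-O3 proved 0.07 Å too long, which counts as a hit. For comparison, the finished epoxide has a C10-O3 distance of 1.43 Å at the product end of the path and a C5-O3 distance of 1.40 Å. On the side of partner B, the path starts from an O3-O9 distance of 1.42 Å at the reactant end of the path and arrives at an O3-O9 distance of 1.83 Å at the transition state. For H3, O3-H3 at the transition state, 1.02 Å, is shorter than H3-O4, 1.56 Å.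

What does reaching this geometry cost each partner? The electronic distortion energy of partner B at B3LYP-D3(BJ)/def2-SVP in the gas phase, 27.6 kcal/mol, is larger than that of partner A, 1.9 kcal/mol. Against that stands an electronic interaction energy of -14.2 kcal/mol between the two distorted partners at the transition state at B3LYP-D3(BJ)/def2-SVP in the gas phase.

Next come the electrons. Charges are IAO charges and bond orders are Wiberg bond orders in the IAO basis, at B3LYP-D3(BJ)/def2-SVP. Partner A has given up 0.28 e of charge at the transition state, and partner B has taken up 0.28 e of charge at the transition state. At the carbons the saddle point has C10-O3 with a bond order of 0.40 at the transition state and C5-O3 with a bond order of 0.27. Around the peracid oxygens and the hydrogen it has O3-O9 with a bond order of 0.51, O3-H3 with a bond order of 0.68 and H3-O4 with a bond order of 0.18. Beside these come C10-C5 with a bond order of 1.44, O9-C2 with a bond order of 1.31 and C2-O4 with a bond order of 1.55.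

How far has each changing bond come? C10-O3 stands at 43% of its change in bond order, and C5-O3 stands at 28% of its change in bond order. O3-O9 stands at 47% of its change in bond order, while O3-H3 stands at 15% of its change in bond order. H3-O4 stands at 24% of its change in bond order. For the hydrogen, along the path H3-O4 and O3-H3 change together. At the transition state, O3-O9 and C10-O3 are about equally far along. Along the path the bonds change in one stage, with a synchronicity of 0.78 at the transition state. On average the several forming and breaking bonds stand at 31% of their change in bond order at the transition state. The blind forecast that the transition state would be central does not hold: the transition state is early.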